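`CS/[CH:7]=[CH:4]/[CH:6]=[CH2:9].C/[CH:2]=[CH:3]/C=O`

What does exchanging one group on the diene do to the barrier and to the transition state of its ring closure with `C/C=C/C=O`?

The single change is the group on C7: methylthio in `CS/[CH:7]=[CH:4]/[CH:6]=[CH2:9]`, nitro in `O=[N+]([O-])/[CH:7]=[CH:4]/[CH:6]=[CH2:9]`. The partner stays the same in the two reactions, `CS/[CH:7]=[CH:4]/[CH:6]=[CH2:9].C/[CH:2]=[CH:3]/C=O>>CS[C@H:7]1[CH:4]=[CH:6][CH2:9][C@@H:2](C)[C@@H:3]1C=O` and `O=[N+]([O-])/[CH:7]=[CH:4]/[CH:6]=[CH2:9].C/[CH:2]=[CH:3]/C=O>>C[C@H:2]1[CH2:9][CH:6]=[CH:4][C@@H:7]([N+](=O)[O-])[C@@H:3]1C=O`. C7 is itself a reacting atom. In each reaction C7-C3 and C9-C2 form in the same step and close a six-membered ring. Within the diene, C4-C7 drops to a single bond, C9-C6 drops to a single bond and C6-C4 rises to a double bond, while C2-C3 of the partner drops to a single bond as well. The group therefore sits directly on an atom that gains a bond, and the other new bond starts at C9, the opposite terminus of the diene.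

How high is the barrier with each group? How does the exchange show at C7-C3, and does it reach C9-C2 as well? Where does each step end?

What follows is electronic energy at ωB97M-V/def2-TZVP on geometries from B3LYP-D3(BJ)/def2-SVP in the gas phase, with each barrier counted from the separated molecules, wherever nothing else is named. The members are compared by their exo transition states, and the endo ones are left out. For the two groups, going from the methylthio member to the nitro member raises the barrier in electronic energy above the separated molecules at ωB97M-V/def2-TZVP//B3LYP-D3(BJ)/def2-SVP in the gas phase by 1.7 kcal/mol, from 17.2 kcal/mol to 18.9 kcal/mol.

Now each member's transition state. Bond orders are Wiberg bond orders in the IAO basis, at B3LYP-D3(BJ)/def2-SVP. The group stands on C7. The bond to ask about next is C7-C3, the new bond on the carbon that bears the group. In the optimised structures, C7-C3 at the transition state of the methylthio member, 2.72 Å, is longer than that bond at the transition state of the nitro member, 2.43 Å, and the share of its change in bond order that C7-C3 has made at the transition state of the nitro member, 26%, is larger than that at the transition state of the methylthio member, 18%. Turning to the new bond at the opposite terminus, C9-C2 at the transition state of the methylthio member, 1.99 Å, is shorter than that bond at the transition state of the nitro member, 2.09 Å, and the share of its change in bond order that C9-C2 has made at the transition state of the nitro member, 44%, is smaller than that at the transition state of the methylthio member, 50%.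

Which of the two new bonds has come further within each member? At the transition state of the methylthio member, C9-C2 is further along than C7-C3, and at the transition state of the nitro member, C9-C2 is further along than C7-C3. How far along the path do the two saddle points stand? The transition state is early in both members.

At the end of the path, the reaction energy in electronic energy between the separate, relaxed molecules of the two sides at ωB97M-V/def2-TZVP//B3LYP-D3(BJ)/def2-SVP in the gas phase for the methylthio member, -40.0 kcal/mol, is higher than that for the nitro member, -43.3 kcal/mol. The two barriers have a second reading: the barrier in electronic energy above the separated molecules at B3LYP-D3(BJ)/def2-SVP in the gas phase for the methylthio member, 9.1 kcal/mol, is lower than that for the nitro member, 11.7 kcal/mol.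

Which C7-C3 distance at the transition state goes with the lower barrier in this pair?

In this pair the lower barrier in electronic energy above the separated molecules at ωB97M-V/def2-TZVP//B3LYP-D3(BJ)/def2-SVP in the gas phase goes with the longer C7-C3 distance at the transition state.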